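Groups on the reacting atoms in `[H]/N=[C:3](\[N:9](N)N)[N:6](C)[C:4](=C)N`: C3 carries an imine nitrogen, N9 and N6; N9 carries two amino groups besides C3; N6 carries a methyl group besides C3 and C4; C4 carries a methylene end, by a double bond, and an amino group. The step as drawn: `[H]/N=[C:3](\[N:9](N)N)[N:6](C)[C:4](=C)N>>C[N:6]=[C:3]=N.C=[C:4](N)[N:9](N)N`. A carbon-nitrogen bond forms, two carbon-nitrogen bonds break and a carbon-nitrogen single bond becomes a double bond: this pattern the step shares with the other members of its class, steps that start from one molecule, all from a public data set, all recomputed alike. In the steps of one class the same bonds change and the same ones share an atom; the members have at most 10 non-hydrogen atoms. The reactant is one open-chain molecule with a guanidine core around C3, and N6 is the atom shared between C3 and C4. N9 is the centre of a chain of three nitrogens, tied to C3 through that central atom. C4 is an alkene carbon, and N9 and C4 have no bond between them in the reactant: the way from one to the other runs through C3 and N6. In the step, N9-C4 forms. N6-C4 breaks, and N9-C3 breaks. N6-C3 rises to a double bond. At the saddle point N9, C3, N6 and C4 form a ring of four atoms. Two molecules come out. One is the carbodiimide `C[N:6]=[C:3]=N`, with C3 now doubly bonded to two nitrogens, N6 and the imine nitrogen, and N6 left with the methyl group as its other neighbour. The other is `C=[C:4](N)[N:9](N)N`, in which C4 now bears N9 with its two amino groups. Counted from the minimum at the reactant end of the path: electronic energies, gas phase, geometries from B3LYP-D3(BJ)/def2-SVP throughout. From B3LYP/def2-SVP to B3LYP-D3(BJ)/def2-SVP this step's barrier goes from 64.8 kcal/mol to 64.1 kcal/mol: by -0.7 kcal/mol. Among the 162 steps of its class computed alike the median move is -0.7 kcal/mol; between -1.6 kcal/mol and +0.2 kcal/mol lie eight of ten: this step lies inside that span. The class's median move, -0.7 kcal/mol, is smaller than the allowance, so it is the allowance that counts; for a next step computed alike expect the barrier at B3LYP-D3(BJ)/def2-SVP within 0.9 kcal/mol of its barrier at B3LYP/def2-SVP plus the class's median: of the steps counted, eight of ten or more bear that out. Two distances for this step: 0.7 kcal/mol between its barriers at B3LYP/def2-SVP and at B3LYP-D3(BJ)/def2-SVP as they stand, 0.0 kcal/mol once the median is added (64.1 kcal/mol): the latter is within the allowance. This step is itself among the 162 steps counted.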